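The case is a small ring ester and its cleavage, drawn as `O=[C:3]1[CH2:7][CH2:5][O:4]1>>O=[C:3]=[CH2:7].[CH2:5]=[O:4]`. On the left stands a ring of four atoms: a carbonyl carbon, a ring oxygen and two methylene groups. C3 carries the unlabelled carbonyl oxygen and is bonded within the ring to O4 and to C7. O4 links C3 to C5, and C5 is bonded to C7. C3 and O4 are thus the carbon and the single-bonded oxygen of the ester group. C7 stands next to the carbonyl group, C5 next to the ring oxygen, and each of these two carbons bears two hydrogens and no other substituent.

On the right stand two molecules, the ketene `[CH2:7]=[C:3]=O` and formaldehyde `[CH2:5]=[O:4]`. The ketene holds C3, C7 and the unlabelled oxygen; formaldehyde holds C5 and O4. What must change can be read from these two drawings. C7-C5 breaks. O4-C3 breaks. These two bonds lie opposite each other in the ring and share no atom. The other two ring bonds stay in place: C7-C3 rises to a double bond, and C5-O4 rises to a double bond. No bond is drawn between atoms that were not already bonded in the ring, and neither side carries a formal charge. On the right, C3 has two neighbours, each joined to it by a double bond, and C7 is the methylene end of that unit. O4 has two carbon neighbours on the left and one on the right. The four carbon-hydrogen bonds are drawn unchanged on both sides. One molecule thus comes apart into two, and the drawing alone does not give the height of the saddle point that separates them. What does this cleavage cost?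

No structure was relaxed in a solvent: each number there rests on single points at the gas-phase geometries and is set against the gas phase; energies are electronic, at B3LYP-D3(BJ)/def2-SVP, the barrier counted from the minimum at the reactant end of the path; 0.5 kcal/mol or less counts as about the same. For this ring cleavage the calculation gives a barrier of 56.8 kcal/mol in the gas phase. Acetonitrile raises the barrier by 1.8 kcal/mol in the conductor-like model and raises it by 2.7 kcal/mol in SMD. Toluene raises the barrier by 1.0 kcal/mol in the conductor-like model and raises it by 2.0 kcal/mol in SMD. Of the two solvents in the conductor-like model, acetonitrile gives the higher barrier, by 0.8 kcal/mol. The charges are IAO charges. The labelled atoms are the four ring atoms as drawn, C3, O4, C5 and C7, and at them C7-C5 and O4-C3 break, and C7-C3 and C5-O4 rise to double bonds. At the transition state the labelled atoms bear 0.21 e more charge, signs aside, than at the reactant end of the path. In every 100 steps computed alike whose labelled atoms bear over 0.10 e more charge, signs aside, at the transition state, acetonitrile in the conductor-like model lowers the barrier in 64, raises it in 16 and leaves it about the same in 20: this step belongs to the 16 with the higher barrier; in SMD acetonitrile raises this step's barrier.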